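Look at the starting diene with me: `F[C:2]([CH2:9][C@@H:1](c1ccccc1)[CH:4]=[CH2:7])=[CH2:8]`. What sits on the reacting atoms? C1 carries a phenyl group and a hydrogen, and it is joined to C4 and C9. C2, next door to C9, carries the fluorine and holds the methylene end C8 by a double bond. C4 and C7 make up the other double bond, a vinyl group on C1.

Now the change, as drawn for one of the paths: `F[C:2]([CH2:9][C@@H:1](c1ccccc1)[CH:4]=[CH2:7])=[CH2:8]>>F[C:2](=[CH2:9])[CH2:8][CH2:7]/[CH:4]=[CH:1]\c1ccccc1`. C7-C8 forms and C1-C9 breaks. C4-C1 rises to a double bond, and C9-C2 rises to a double bond. C7-C4 drops to a single bond, and C2-C8 drops to a single bond.

Where, then, is the fork? The bonds are the same on all four paths, and the paths go by name. The reacting atoms form a ring of six atoms at the transition state, chair or boat, and the product comes as the E-alkene `C=C(F)CC/C=C/c1ccccc1` or the Z-alkene `C=C(F)CC/C=C\c1ccccc1`. That gives you the chair Z-alkene path, the boat Z-alkene path, the boat E-alkene path and the chair E-alkene path.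

What should the structures alone tell you? The forecaster reasoned that the orientation of the phenyl group on C1 would separate the paths. The forecaster thought that a chair could let the phenyl group rest pseudo-equatorial and give the E-alkene. A pseudo-axial phenyl group should give the Z-alkene at a higher cost. The forecaster argued that eclipsing across the ring and a repulsive contact between the two inner positions would put both boat paths above both chair paths. Within the boats, a phenyl group leaning outward should be better tolerated than one pointing inward. The forecaster expected that the barriers would rise in the order chair E-alkene, chair Z-alkene, boat E-alkene, boat Z-alkene.

Before any energy, the ground rules: the level is ωB97M-V/def2-TZVP//B3LYP-D3(BJ)/def2-SVP in the gas phase, the energies are given in electronic energy and a barrier is counted from the reactant at its lowest located minimum, unless something else is named. The blind forecast that the barriers would rise in the order the chair E-alkene path, the chair Z-alkene path, the boat E-alkene path and the boat Z-alkene path holds as far as the calculation tells them apart: in rising order of the barrier in electronic energy above the reactant at its lowest located minimum at ωB97M-V/def2-TZVP//B3LYP-D3(BJ)/def2-SVP in the gas phase: the chair E-alkene path, 36.7 kcal/mol; the chair Z-alkene path, 41.9 kcal/mol, and the boat E-alkene path, 42.1 kcal/mol, about the same; the boat Z-alkene path, 46.7 kcal/mol.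

Set the two chair paths side by side. The chair E-alkene path is favoured over the chair Z-alkene path, of the paths computed, and the barrier in electronic energy above the reactant at its lowest located minimum at ωB97M-V/def2-TZVP//B3LYP-D3(BJ)/def2-SVP in the gas phase of the chair Z-alkene path lies 5.2 kcal/mol above that of the chair E-alkene path. For the E-alkene, chair and boat part ways as well: the barrier in electronic energy above the reactant at its lowest located minimum at ωB97M-V/def2-TZVP//B3LYP-D3(BJ)/def2-SVP in the gas phase of the chair E-alkene path lies 5.4 kcal/mol below that of the boat E-alkene path.

What happens at the saddle points themselves? You will want bond orders here, and bond orders are Wiberg bond orders in the IAO basis, at B3LYP-D3(BJ)/def2-SVP. Where do C7-C8 and C1-C9 stand on each path? C7-C8 at the transition state of the chair Z-alkene path, 2.16 Å, and C1-C9, 2.14 Å, are about the same. Moving to the boat, C7-C8 at the transition state of the boat Z-alkene path, 2.28 Å, and C1-C9, 2.25 Å, are about the same, and at the transition state of the boat Z-alkene path, C1-C9 is further along than C7-C8. In the E-alkene pair, C7-C8 at the transition state of the boat E-alkene path, 2.27 Å, is longer than C1-C9, 2.21 Å, and C7-C8 at the transition state of the chair E-alkene path, 2.18 Å, is longer than C1-C9, 2.11 Å.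

How far has each path come? The two forming and breaking bonds have made 48% of their change in bond order on average at the transition state of the chair Z-alkene path, and the two forming and breaking bonds have made 48% of their change in bond order on average at the transition state of the boat Z-alkene path. On the E-alkene side, the two forming and breaking bonds have made 48% of their change in bond order on average at the transition state of the boat E-alkene path, and the two forming and breaking bonds have made 47% of their change in bond order on average at the transition state of the chair E-alkene path. The transition state is central in all four paths.

And the synchronicity at the transition state? In rising order of the synchronicity at the transition state: the boat Z-alkene path, 0.73, and the boat E-alkene path, 0.76, about the same; the chair E-alkene path, 0.86, and the chair Z-alkene path, 0.86, about the same. Now line the four up by the length of C7-C8. In rising order of the length of C7-C8 at the transition state: the chair Z-alkene path, 2.16 Å, and the chair E-alkene path, 2.18 Å, about the same; the boat E-alkene path, 2.27 Å, and the boat Z-alkene path, 2.28 Å, about the same.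

Does the C7-C8 distance at the transition state go along with the barrier?

Among the four paths, in every pair that differs in both, the lower barrier in electronic energy above the reactant at its lowest located minimum at ωB97M-V/def2-TZVP//B3LYP-D3(BJ)/def2-SVP in the gas phase goes with the shorter C7-C8 distance at the transition state; in two further pairs the barrier differs though that distance does not.

And the C1-C9 distance at the transition state?

Among the four paths, in every pair that differs in both, the lower barrier in electronic energy above the reactant at its lowest located minimum at ωB97M-V/def2-TZVP//B3LYP-D3(BJ)/def2-SVP in the gas phase goes with the shorter C1-C9 distance at the transition state; in one further pair the barrier differs though that distance does not.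

What of the reaction energies? In rising order of the reaction energy in electronic energy between the reactant and the product, each at its lowest located minimum at ωB97M-V/def2-TZVP//B3LYP-D3(BJ)/def2-SVP in the gas phase: the boat E-alkene path, -2.8 kcal/mol, and the chair E-alkene path, -2.8 kcal/mol, about the same; the boat Z-alkene path, -1.1 kcal/mol, and the chair Z-alkene path, -1.1 kcal/mol, about the same.

Does the reaction energy go along with the barrier?

Among the four paths, in every pair that differs in both, the lower barrier in electronic energy above the reactant at its lowest located minimum at ωB97M-V/def2-TZVP//B3LYP-D3(BJ)/def2-SVP in the gas phase goes with the lower reaction energy between the reactant and the product, each at its lowest located minimum; in two further pairs the barrier differs though the reaction energy does not.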